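Start with what the drawings show. In `FC(F)[C:5]#[N+:6][S-:2]` the difluoromethyl group sits on C5, N6 stands next to it, and S2 closes the chain. In `C[C:9](c1cccnc1)=[CH2:3]` the double bond joins C9 to C3; C9 carries a methyl group and a pyridine ring, and C3 is a bare methylene end. Each end of the one molecule must find an end of the other, and that can happen in two ways. On the path called substituted carbon at carbon, C5-C9 and S2-C3 form: `FC(F)[C:5]#[N+:6][S-:2].C[C:9](c1cccnc1)=[CH2:3]>>C[C@@:9]1(c2cccnc2)[C:5](C(F)F)=[N:6][S:2][CH2:3]1`. On the path called substituted carbon at sulfur, C5-C3 and S2-C9 form: `FC(F)[C:5]#[N+:6][S-:2].C[C:9](c1cccnc1)=[CH2:3]>>C[C@:9]1(c2cccnc2)[S:2][N:6]=[C:5](C(F)F)[CH2:3]1`. Two bonds form on each path, and the atoms that meet are all that tells the two apart. What has to be known, then, is how high each barrier stands and what the molecules look like at the top.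

The forecaster reasoned that the occupied orbital of the alkene would have its largest coefficient on C3. It reasoned that the difluoromethyl group would make C5 the site of the largest coefficient in the empty orbital of the other partner. The forecaster thought that this pairing would join C5 with C3 and S2 with C9. The forecaster reasoned that a bond from C9 to C5 would force two substituted centres together. The forecaster judged that the long carbon-sulfur bond would tolerate the substituted C9 better. It thought that positive character on C9 would be stabilised by the pyridine ring. The forecaster expected that the substituted carbon at sulfur path would have the lower barrier. The forecaster guessed a figure for the gap as well.

Unless something else is named, an energy here is an electronic energy at ωB97M-V/def2-TZVP on geometries from B3LYP-D3(BJ)/def2-SVP in the gas phase, and a barrier is counted from the separated molecules. As to the order of the two paths, the blind forecast that the substituted carbon at sulfur path would have the lower barrier holds: the barrier in electronic energy above the separated molecules at ωB97M-V/def2-TZVP//B3LYP-D3(BJ)/def2-SVP in the gas phase on the substituted carbon at sulfur path, 4.5 kcal/mol, is lower than that on the substituted carbon at carbon path, 5.9 kcal/mol. The blind forecast of 3.5 kcal/mol for the gap by which the substituted carbon at sulfur path would lie below the other, both barriers taken in electronic energy above the separated molecules at ωB97M-V/def2-TZVP//B3LYP-D3(BJ)/def2-SVP in the gas phase, came out 2.1 kcal/mol too large.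

Two barrier heights say nothing yet about the structures at the top. How far has each forming bond come there? The bond orders are of Wiberg's kind, in the IAO basis, at B3LYP-D3(BJ)/def2-SVP. C5-C9 stands at 28% of its change in bond order at the transition state of the substituted carbon at carbon path, and S2-C3 stands at 30% of its change in bond order. S2-C3 and C5-C9 are about equally far along at the transition state of the substituted carbon at carbon path. Does the other path look alike? C5-C3 stands at 28% of its change in bond order at the transition state of the substituted carbon at sulfur path, while S2-C9 stands at 15% of its change in bond order. Where do these structures stand on their way to the products? The transition state is early in both paths.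

How wide is the gap, stated on its own? The barrier in electronic energy above the separated molecules at ωB97M-V/def2-TZVP//B3LYP-D3(BJ)/def2-SVP in the gas phase of the substituted carbon at carbon path lies 1.4 kcal/mol above that of the substituted carbon at sulfur path. The substituted carbon at sulfur path is favoured over the substituted carbon at carbon path, of the paths computed.

What sets the two transition states apart? One question is how far the forming bonds have come on average. The mean share of their change in bond order that the two forming bonds have made at the transition state of the substituted carbon at sulfur path, 22%, is smaller than that at the transition state of the substituted carbon at carbon path, 29%. Another is how evenly the two bonds move within each structure. The synchronicity at the transition state of the substituted carbon at sulfur path, 0.71, is smaller than that at the transition state of the substituted carbon at carbon path, 0.95.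

Do the two products differ in energy? The reaction energy in electronic energy between the separate, relaxed molecules of the two sides at ωB97M-V/def2-TZVP//B3LYP-D3(BJ)/def2-SVP in the gas phase on the substituted carbon at sulfur path, -58.1 kcal/mol, and that on the substituted carbon at carbon path, -57.5 kcal/mol, are about the same.

A sceptic will want one check on the barriers themselves. The barrier in electronic energy above the separated molecules at B3LYP-D3(BJ)/def2-SVP in the gas phase on the substituted carbon at sulfur path, -2.6 kcal/mol, is lower than that on the substituted carbon at carbon path, 1.4 kcal/mol.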